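In `[CH:4]#[N+:7][O-:3].CC[C:9]#[C:2]C(=O)OC>>CC[c:9]1[cH:4][n:7][o:3][c:2]1C(=O)OC`, two bonds have to be made, C4-C9 and O3-C2, and no bond is broken outright. The step drawn here, read from left to right, is a 1,3-dipolar cycloaddition of a nitrile oxide to an alkyne. The nitrile oxide is `[CH:4]#[N+:7][O-:3]`, a chain of three heavy atoms: C4, N7 and O3. C4 bears one hydrogen and is joined to N7 by a triple bond. N7 carries the formal positive charge. O3, bound to N7 by a single bond, carries the formal negative charge. C4 and O3 are the two ends of this chain, and they are the atoms that take up the new bonds. The alkyne is `CC[C:9]#[C:2]C(=O)OC`. Its triple bond joins C9 and C2, and neither of these atoms bears a hydrogen. C9 bears an ethyl group. C2 bears a methyl ester group, attached through its carbonyl carbon. The two ends of the alkyne are different, and the pairing as drawn is C4 with C9, the carbon that bears the ethyl group, and O3 with C2, the carbon that bears the ester group. In the Kekulé form of the product, C4-N7 drops to a double bond, and C9-C2 drops to a double bond as well. The product, `CC[c:9]1[cH:4][n:7][o:3][c:2]1C(=O)OC`, is an isoxazole, with a new ring closed through C4-C9 and O3-C2. In it C4 keeps its hydrogen, C9 its ethyl group and C2 its ester group, while N7 and O3 carry no formal charge. B3LYP-D3(BJ)/def2-SVP, gas phase, for energies, geometries and harmonic frequencies alike; in this class two molecules meet at the saddle point, and both barriers count from the separated molecules. The energy that vibrations keep at absolute zero, the zero-point energy, differs between starting point and saddle point: that difference is added. The barrier goes from 11.8 kcal/mol in electronic energy to 12.9 kcal/mol with zero-point energy: by +1.1 kcal/mol. Four in five of 118 counted reactions of the class show a correction from +0.3 kcal/mol to +1.0 kcal/mol, median +0.6 kcal/mol. What to try on a further reaction of the class: add 0.6 kcal/mol, allow a margin of 0.4 kcal/mol; at least four cases in five stayed inside that. 11.8 kcal/mol plus 0.6 kcal/mol makes 12.4 kcal/mol; computed: 12.9 kcal/mol; the gap, 0.5 kcal/mol, lies outside the margin.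

How often such an estimate holds was counted on some computed cases of the class; for further cases it may hold less often.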